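Two bonds have to be made in `C1CC1[N+:9](=[CH2:2])[O-:5].C1C[C:8](=[O:7])C1>>C1C[C:8]2(C1)[O:5][N:9](C1CC1)[CH2:2][O:7]2`: C2-O7 and O5-C8. Nothing has to be cut outright, and no atom or group leaves. C2-N9 drops to a single bond, and O7-C8 drops to a single bond. As drawn, from left to right, this step is a 1,3-dipolar cycloaddition of a nitrone to a carbonyl group.

One partner, `[CH2:2]=[N+:9]([O-:5])C1CC1`, is the nitrone. Its methylene end is C2, which carries two hydrogens and is otherwise bonded to N9 alone. N9 is drawn with a formal positive charge and carries three groups: C2 by the double bond, O5 by a single bond, and a cyclopropyl group through one ring carbon. That ring carbon bears one hydrogen, and the three-membered ring is drawn intact on both sides of the arrow. O5 bears the formal negative charge and is joined to N9 alone.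

The other partner, `[O:7]=[C:8]1CCC1`, is cyclobutanone. Its carbonyl carbon C8 is part of a ring of four carbons, so it bears two ring methylene groups and no hydrogen. O7 is the carbonyl oxygen, bonded to C8 alone.

The job, in plain bench terms, is to bring the methylene end of the nitrone onto the carbonyl oxygen, and the nitrone oxygen onto the carbonyl carbon. The carbon end of the nitrone goes to the oxygen of the ketone, and the oxygen end goes to its carbon.

Now read the product, `C1C[C:8]2(C1)[O:7][CH2:2][N:9](C1CC1)[O:5]2`. O5 ends up bonded to N9 and C8, and O7 ends up bonded to C8 and C2. Walking round from C8 through O5, N9, C2 and O7 and back to C8 gives a new ring of five atoms. C8 is now a spiro carbon shared with the four-membered ring, and it bears two oxygens and two ring carbons. C2 stands between N9 and O7 and still carries its two hydrogens. N9 is drawn without a charge and keeps the cyclopropyl group. The product carries no formal charges.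

At the saddle point, C2, O7, C8, O5 and N9 are the reacting atoms, and they form a ring of five atoms.

Counted from the complex of the two partners, the energies are electronic, at B3LYP-D3(BJ)/def2-SVP in the gas phase; how far a bond has come is measured by the share made of its change in Wiberg bond order from end to end of the path. 16.9 kcal/mol up to the saddle point, -5.6 kcal/mol from end to end of the path. At the saddle point C2-O7 measures 1.98 Å (bond order 0.37) and O5-C8 measures 1.81 Å (bond order 0.52). 47%: so far, on the mean, the two forming bonds have come at the saddle point; over 31 steps of the class, computed alike, the median is 47%, and the middle eight tenths run from 44% to 49%: this step lies inside that span. Halved at the median of their reaction energies, -6.6 kcal/mol, these steps show a median of 46% at the saddle points of the more downhill half and of 47% in the other half: within a point of each other: in this class the two halves do not part; this step is of the less downhill half. Beside two other classes computed alike, from the most downhill on, each with its median reaction energy and the median of how far the bonds have come at its saddle points: a 1,3-dipolar cycloaddition of an azomethine imine to an alkene, 126 steps: -37.4 kcal/mol, 31%; a rearrangement of an isocyanide to a nitrile, 195 steps: -19.3 kcal/mol, 61%; this step's class, 31 steps: -6.6 kcal/mol, 47%. Eight of ten or more of the steps of this step's class keep within 3 points of its median; allow for as much on a next step of the class.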